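`COC(=O)O[CH:5]=[CH2:4].Clc1ccc([C:2](=[O:9])[O:10][OH:1])cc1>>COC(=O)O[C@H:5]1[CH2:4][O:1]1.Clc1ccc([C:2]([OH:9])=[O:10])cc1`

`COC(=O)O[CH:5]=[CH2:4].CC(C)[C:2](=[O:9])[O:10][OH:1]>>COC(=O)O[C@H:5]1[CH2:4][O:1]1.CC(C)[C:2]([OH:9])=[O:10]`

The two reactions drawn here belong to one class: read from left to right, each is an epoxidation of an alkene by a peracid (the Prilezhaev reaction).

Same in the 4-chlorophenyl member and the isopropyl member: the alkene, vinyl methyl carbonate, `[CH2:4]=[CH:5]OC(=O)OC`. C5 carries the carbonate oxygen, and C4 is the bare methylene end. The peracid core is also shared: C2 holds the carbonyl oxygen O9 and the peroxy chain, which runs through O10 and O1 to H1. The peracid of the 4-chlorophenyl member is para-chloroperbenzoic acid, `O=C(OO)c1ccc(Cl)cc1`; that of the isopropyl member is peroxyisobutyric acid, `CC(C)C(=O)OO`.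

Bond changes, as drawn, for both members: three bonds form, C4-O1, C5-O1 and H1-O9. Two break, O1-H1 and O1-O10. C4-C5 drops to a single bond, C2-O9 drops to a single bond, and O10-C2 rises to a double bond.

The one changed group sits on C2: a para-chlorinated benzene ring in the 4-chlorophenyl member, and an isopropyl group, attached through its central carbon, in the isopropyl member. C2 forms and breaks no bond as drawn. It is bonded to O9 and O10, atoms that each gain or lose a bond, and the changed group is bonded directly to C2.

Both members give the same epoxide, `COC(=O)O[C@H]1CO1`: a three-membered ring of two carbons and one oxygen, with the carbonate on one ring carbon. The other product is para-chlorobenzoic acid, `O=C(O)c1ccc(Cl)cc1`, for the 4-chlorophenyl member and isobutyric acid, `CC(C)C(=O)O`, for the isopropyl member.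

The barriers are given in electronic energy, all of them at B3LYP-D3(BJ)/def2-SVP; no lower barrier is named where the two lie within 1.0 kcal/mol; a barrier means, for both members, the height above the separated molecules; the geometries come from the gas phase for both media.

In the gas phase one finds a barrier of 15.4 kcal/mol for the 4-chlorophenyl member and of 14.4 kcal/mol for the isopropyl member: the two lie 1.0 kcal/mol apart, too close to call.

The 4-chlorophenyl member comes to a barrier of 14.5 kcal/mol in a conductor-like polarizable continuum model of toluene, the isopropyl member to one of 13.1 kcal/mol; the isopropyl member's is the lower by 1.4 kcal/mol.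

The change from the gas phase to the conductor-like model of toluene moves the 4-chlorophenyl member's barrier by -0.9 kcal/mol and the isopropyl member's by -1.3 kcal/mol; with its sign, as the isopropyl member's barrier less the 4-chlorophenyl member's, the gap reads -1.0 kcal/mol and then -1.4 kcal/mol: a move of 0.4 kcal/mol.

Over 549 counted pairs, made of 402 reactions of this class, a gap moves by 0.3 kcal/mol in the median where a barrier moves by 0.8 kcal/mol (sizes alone), and by 0.7 kcal/mol or less in eight pairs of ten; the order that is called in the gas phase, in 388 pairs, stands in the conductor-like model of toluene in 357, is turned round in none and is too close to call in 31; the count takes in this pair too.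

For a further pair of this class, the gap in the conductor-like model of toluene is estimated as the gap in the gas phase, plus or minus 0.7 kcal/mol in eight cases of ten; a barrier by itself moves by 0.8 kcal/mol in the median, at least twice as far as a gap (0.3 kcal/mol); these numbers leave aside how near the continuum model comes to the truth.

Here the gap moves by 0.4 kcal/mol, which is within the allowance of 0.7 kcal/mol; the order of the two is too close to call in the gas phase and called in the conductor-like model of toluene, with the isopropyl member the lower.

How often such an estimate holds was counted on some computed cases of the class; for further cases it may hold less often.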